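For the step `OC[C@H:7]([C:6]#[CH:4])[OH:5]>>OC[CH:7]=[C:6]=[CH:4][OH:5]`, where O5-C4 has to be made and C7-O5 has to be broken, how far does the barrier depend on the kind of calculation, and what do I allow for on a next step like it?

A carbon-oxygen bond forms, a carbon-oxygen bond breaks, a carbon-carbon single bond becomes a double bond and a carbon-carbon triple bond becomes a double bond: this step and the other members of its class, steps that start from one molecule, taken from two public data sets and computed anew, share this pattern of bonds. The sorting looks at the changing bonds and at which of them share an atom, at nothing beyond in the molecule; the members hold up to 8 non-hydrogen atoms.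

Let us take the molecule atom by atom. The reactant `[CH:4]#[C:6][C@H:7]([OH:5])CO` is a chain of four carbons, with a hydroxyl group on each of its two saturated carbons and a terminal alkyne at the other end. C7 is the stereocentre: it bears a hydrogen, the hydroxyl oxygen O5, a hydroxymethyl group and the alkyne carbon C6. C6 carries no hydrogen and is triply bonded to C4, which bears one hydrogen. O5 and C4 stand apart, with C7 and C6 between them. At the saddle point, O5, C7, C6 and C4 form a ring of four atoms. In the product `[OH:5][CH:4]=[C:6]=[CH:7]CO`, two double bonds meet at C6: C7-C6 rises to a double bond, and C6-C4 goes from a triple to a double bond. C4 now bears a hydrogen and the hydroxyl group of O5, and C7 bears a hydrogen and the hydroxymethyl group.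

Counted from the minimum at the reactant end of the path: electronic energies, gas phase, geometries from B3LYP-D3(BJ)/def2-SVP throughout. From M06-2X/def2-TZVP to ωB97M-V/def2-TZVP this step's barrier goes from 71.1 kcal/mol to 65.9 kcal/mol: by -5.2 kcal/mol. Eight of ten of the 34 steps of its class computed alike show a move between -6.0 kcal/mol and -4.7 kcal/mol, with a median of -5.3 kcal/mol: this step lies inside that span. The barrier at ωB97M-V/def2-TZVP of a next step computed alike is estimated by its barrier at M06-2X/def2-TZVP with the class's median added, give or take 0.7 kcal/mol: eight of ten or more of the counted steps lay inside. For this step the sum of 71.1 kcal/mol and the median is 65.8 kcal/mol; the barrier at ωB97M-V/def2-TZVP is 65.9 kcal/mol, 0.1 kcal/mol away, within the allowance; without the median the distance is 5.2 kcal/mol. This step belongs to the 34 steps counted.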